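A: Take `Cc1ccc([C:3]#[C:6][CH2:8][O:5][S@@:9](C)=O)cc1>>Cc1ccc([C:3](=[C:6]=[CH2:8])[S@:9](C)(=O)=[O:5])cc1`: how high is the climb from left to right, and where do the bonds stand at its top?

B: Read the drawing with me. Which bonds have to change?

A: C3-S9 forms and C8-O5 breaks. As drawn, from left to right, this step is a [2,3] rearrangement of a propargyl sulfinate to an allenyl sulfone.

B: And the atoms around those two bonds?

A: C3 carries the para-methylphenyl ring, and C6 links it to C8, a methylene end. S9 holds a methyl group and a doubly bonded oxygen besides O5, and O5 stays on S9 in the product. As drawn, C6-C8 rises to a double bond, O5-S9 gains double-bond character, and C3-C6 goes from triple to double.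

B: So the reacting atoms C3, C6, C8, O5 and S9 make a ring of five atoms at the transition state. How long are the two key bonds there?

A: The optimised structure has lengths of 2.33 Å for C3-S9 and 1.91 Å for C8-O5 at the transition state. The ends of the path offer C8-O5 measuring 1.43 Å at the reactant end of the path and C3-S9 measuring 1.83 Å at the product end of the path.

B: How far has each bond come, then?

A: By bond order is meant the Wiberg bond order in the IAO basis, by charge the IAO charge, at B3LYP-D3(BJ)/def2-SVP. C3-S9 has covered 41% of the way to its product bond order at the transition state, and C8-O5 has covered 51% of the way to its product bond order. The two forming and breaking bonds have made 46% of their change in bond order on average, and the transition state is central.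

B: What of the three bonds between and beside them?

A: The saddle point has a C6-C8 bond order of 1.41 at the transition state, an O5-S9 bond order of 0.98 and a C3-C6 bond order of 2.24.

B: Does the path hide an intermediate stage?

A: In the calculation, along the path the bonds change in one stage, with a synchronicity of 0.89 at the transition state.

B: Which atoms show a shift in charge on the way to the top?

A: S9 carries a charge of 1.24 e on S9 at the reactant end of the path and a charge of 1.49 e on S9 at the transition state. O5 carries a charge of -0.57 e on O5 at the reactant end of the path and a charge of -0.72 e on O5 at the transition state.

B: Now the height of the climb.

A: Barriers are counted from the reactant at its lowest located minimum; unless something else is named they are given in electronic energy, in the gas phase, at ωB97M-V/def2-TZVP//B3LYP-D3(BJ)/def2-SVP. For this rearrangement the calculation gives a 34.4 kcal/mol barrier in electronic energy above the reactant at its lowest located minimum at ωB97M-V/def2-TZVP//B3LYP-D3(BJ)/def2-SVP in the gas phase.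

B: And where does the step end?

A: It ends at a -10.6 kcal/mol reaction energy in electronic energy between the reactant and the product, each at its lowest located minimum at ωB97M-V/def2-TZVP//B3LYP-D3(BJ)/def2-SVP in the gas phase.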